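`C[SiH:4](C)[CH2:3]/[CH:1]=[CH:8]/c1ccc(C#N)cc1`

One group differs between the two reactants, and I start there. One reactant carries a 4-cyanophenyl group on C8, `C[SiH:4](C)[CH2:3]/[CH:1]=[CH:8]/c1ccc(C#N)cc1`. The other carries a tert-butyl group on that same carbon, `C[SiH:4](C)[CH2:3]/[CH:1]=[CH:8]/C(C)(C)C`. The rest I read off as identical: a dimethylsilyl group on C3, and a double bond joining C1 and C8. Now the step itself, drawn for the 4-cyanophenyl member: `C[SiH:4](C)[CH2:3]/[CH:1]=[CH:8]/c1ccc(C#N)cc1>>C[SiH:4](C)[C@H:8](c1ccc(C#N)cc1)[CH:1]=[CH2:3]`. And for the tert-butyl member: `CC(C)(C)/[CH:8]=[CH:1]/[CH2:3][SiH:4](C)C>>CC(C)(C)[C@H:8]([SiH:4](C)C)[CH:1]=[CH2:3]`. Silicon travels along the three-carbon chain. Si4-C3 breaks. Si4-C8 forms. C3-C1 rises to a double bond, and C1-C8 drops to a single bond. The varied group sits directly on C8, an atom that gains a bond. C3, the atom that loses silicon, stands at the other end of the chain.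

That gives me my questions. How high is each barrier? What happens at C8, the carbon bearing the group? Does the bond at C3 change as well? How evenly do the two bonds move?

I want the barriers now, and barriers are counted from the reactant at its lowest located minimum; unless something else is named they are given in electronic energy, in the gas phase, at ωB97M-V/def2-TZVP//B3LYP-D3(BJ)/def2-SVP. In the calculation, from the tert-butyl member to the 4-cyanophenyl member the barrier in electronic energy above the reactant at its lowest located minimum at ωB97M-V/def2-TZVP//B3LYP-D3(BJ)/def2-SVP in the gas phase goes down by 3.4 kcal/mol, from 49.9 kcal/mol to 46.5 kcal/mol.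

I turn to each transition state next, and the bond orders are of Wiberg's kind, in the IAO basis, at B3LYP-D3(BJ)/def2-SVP. I begin at the carbon with the group, where silicon arrives. Si4-C8 at the transition state of the tert-butyl member, 2.36 Å, is shorter than that bond at the transition state of the 4-cyanophenyl member, 2.40 Å. Then I take the breaking bond on C3. Si4-C3 at the transition state of the 4-cyanophenyl member, 2.51 Å, is longer than that bond at the transition state of the tert-butyl member, 2.33 Å.

Now I set the two distances side by side inside each member. Si4-C8 at the transition state of the tert-butyl member, 2.36 Å, and Si4-C3, 2.33 Å, are about the same. Si4-C8 at the transition state of the 4-cyanophenyl member, 2.40 Å, is shorter than Si4-C3, 2.51 Å.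

Which bond has come further in each member? Si4-C3 is further along than Si4-C8 at the transition state of the tert-butyl member, and at the transition state of the 4-cyanophenyl member, Si4-C3 is further along than Si4-C8.

How much of the change is done overall? The mean share of their change in bond order that the two forming and breaking bonds have made at the transition state of the tert-butyl member, 51%, and that at the transition state of the 4-cyanophenyl member, 54%, are about the same. How evenly do the two bonds change? The synchronicity at the transition state of the tert-butyl member, 0.56, is larger than that at the transition state of the 4-cyanophenyl member, 0.46. Where on the path does each saddle point stand? The transition state is central in both members.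

I still need the end of the step. As computed, the reaction energy in electronic energy between the separate, relaxed molecules of the two sides at ωB97M-V/def2-TZVP//B3LYP-D3(BJ)/def2-SVP in the gas phase for the tert-butyl member, 4.0 kcal/mol, and that for the 4-cyanophenyl member, 3.6 kcal/mol, are about the same.

The optimised geometries carry energies of their own, and I note those too: the barrier in electronic energy above the reactant at its lowest located minimum at B3LYP-D3(BJ)/def2-SVP in the gas phase for the tert-butyl member, 52.1 kcal/mol, is higher than that for the 4-cyanophenyl member, 46.2 kcal/mol.

Which Si4-C3 distance goes with which barrier in this pair?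

In this pair the lower barrier in electronic energy above the reactant at its lowest located minimum at ωB97M-V/def2-TZVP//B3LYP-D3(BJ)/def2-SVP in the gas phase goes with the longer Si4-C3 distance at the transition state.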